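Start with what is drawn around the reacting atoms: `CCC(=O)c1cccc[n:9]1.C[C:2]1(C(F)(F)F)[O:5][O:3]1>>CCC(=O)c1cccc[n+:9]1[O-:5].C[C:2](C(F)(F)F)=[O:3]`. As drawn, from left to right, this step is an oxidation of a pyridine at nitrogen to its N-oxide by a dioxirane.

The pyridine is `CCC(=O)c1cccc[n:9]1`, a six-membered ring of five carbons and one nitrogen. N9 is that ring nitrogen and is neutral as drawn. One ring carbon beside N9 carries a ketone carbonyl, whose carbon in turn bears an ethyl group. The other ring carbon beside N9 carries a hydrogen.

The dioxirane is `C[C:2]1(C(F)(F)F)[O:5][O:3]1`, a three-membered ring of one carbon and two oxygens. C2 is the ring carbon, and it bears a methyl group and a trifluoromethyl group. O3 and O5 are the ring oxygens, each bonded to C2 and to the other oxygen.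

On the product side stand two molecules. The first, `CCC(=O)c1cccc[n+:9]1[O-:5]`, is the pyridine with an oxygen on its ring nitrogen. N9-O5 is the new bond here, and it is the one bond that forms in this step. As drawn, N9 has a formal positive charge and O5 a formal negative charge.

The second, `C[C:2](=[O:3])C(F)(F)F`, is a ketone with C2 as its carbonyl carbon and O3 as its carbonyl oxygen. O5-O3 breaks and O5-C2 breaks, and O5 passes from the three-membered ring to N9. O3-C2 rises to a double bond.

The comparison is of electronic energies in the gas phase; each reaction energy is taken between the separate, relaxed molecules of the two sides; the two levels differ in how the energy is computed, not in the structures: the geometries are those of B3LYP-D3(BJ)/def2-SVP. The reaction energy of this step is -31.6 kcal/mol at B3LYP/def2-SVP, -32.3 kcal/mol at B3LYP-D3(BJ)/def2-SVP, a shift of -0.7 kcal/mol. For this class (36 counted steps), the median shift is -0.7 kcal/mol, with eight of ten between -1.3 kcal/mol and -0.3 kcal/mol; this step is among those counted and lies inside that span. For a further step of this class, the estimate of the reaction energy at B3LYP-D3(BJ)/def2-SVP is the value at B3LYP/def2-SVP less 0.7 kcal/mol, with a margin of 0.6 kcal/mol (how far that span reaches from its median); the margin tells how well the one level can stand in for the other in this class, not how accurate either is; 0.6 kcal/mol of margin on a median of 0.7 kcal/mol is more than half: what carries to a further step is the direction of the shift more than its size. On this step -31.6 kcal/mol less 0.7 kcal/mol gives -32.3 kcal/mol, which is the value computed at B3LYP-D3(BJ)/def2-SVP to the tenth; without the median shift the two values lie 0.7 kcal/mol apart. This step's reaction energy is better taken from ωB97M-V/def2-TZVP, which on the same geometries gives -24.6 kcal/mol.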